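The bonds to be made and broken can be named from the reaction as drawn: `CC(=O)/[CH:3]=[N+:2](/C)[O-:5].N#CC[N:7]=[CH2:8]>>CC(=O)[C@@H:3]1[N:2](C)[O:5][CH2:8][N:7]1CC#N`. As drawn, from left to right, this step is a 1,3-dipolar cycloaddition of a nitrone to an imine. C3-N7 and O5-C8 are the two bonds that form. The double bond C3-N2 drops to a single bond, and the double bond N7-C8 drops to a single bond. In the nitrone, C3 carries an acetyl group and one hydrogen and is doubly bonded to N2; N2 carries a methyl group and O5, with a formal positive charge on N2 and a formal negative charge on O5. In the imine, C8 is a methylene end doubly bonded to N7, and N7 carries a cyanomethyl group. The new bonds join the nitrone's carbon C3 to the imine's nitrogen N7, and the nitrone's oxygen O5 to the imine's carbon C8. The product is a neutral five-membered ring, running C3, N2, O5, C8, N7 and back to C3, and C3 in it is a stereocentre. The transition state of the step is exo, with the acetyl group's carbonyl s-trans to the double bond C3-N2. The level is B3LYP-D3(BJ)/def2-SVP throughout, and the kind of energy is electronic; every barrier is taken from the separated molecules; the structures are the gas-phase ones throughout, and a solvent model is laid on them in single-point calculations. In the gas phase this step's barrier is 10.9 kcal/mol; in a conductor-like polarizable continuum model of toluene it is 13.3 kcal/mol, a shift of +2.4 kcal/mol with the change of medium. In the class as counted, 65 steps, a median shift of +1.9 kcal/mol is found, and a span of +1.2 kcal/mol to +2.5 kcal/mol for eight of ten; this step, itself not counted, lies within that span. With a further step of the class in view, add 1.9 kcal/mol to its barrier in the gas phase to estimate the one in the conductor-like model of toluene; the margin on that is 0.7 kcal/mol (so far does the span reach from its median); the margin takes up the spread of the shift: how near a continuum model comes to a real solvent is another matter. On the present step 10.9 kcal/mol plus 1.9 kcal/mol comes out at 12.8 kcal/mol; the calculation in the conductor-like model of toluene gives 13.3 kcal/mol, a distance of 0.5 kcal/mol, inside the margin; the barrier in the gas phase, left as it is, lies 2.4 kcal/mol from the value computed in the conductor-like model of toluene.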